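`CCC[C:2]1=[C:6](C#N)[C@@H:8]2O[C@H:4]1[CH:9]=[CH:5]2`

The propyl group sits on C2 and the cyano group on C6, and these two carbons share a double bond. Neither group stands on a bond that breaks: C2 is bonded to the bridgehead C4, and C6 to the bridgehead C8. An oxygen links C4 and C8, and the second bridge, made of C9 and C5, carries only hydrogens on its double bond. The step in full is `CCC[C:2]1=[C:6](C#N)[C@@H:8]2O[C@H:4]1[CH:9]=[CH:5]2>>CCC[c:2]1[c:6](C#N)[cH:8]o[cH:4]1.[CH:5]#[CH:9]`. As drawn, from left to right, this step is a retro-Diels-Alder loss of an alkyne from a 7-oxanorbornadiene to a furan. Two bonds break, C8-C5 and C4-C9. The ring of C2, C6, C8, the oxygen and C4 has five members and stays whole as the furan `CCCc1cocc1C#N`, while C9 and C5 leave as `C#C`.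

From the structures one would expect the cyano group on C6 to tip the balance between the two breaking bonds. The forecaster reasoned, mistakenly, that this group could delocalize the partial charge or radical character building at C8, which can spread to C2 but not into a group on C6, the middle carbon of the allyl unit. On that premise, C8-C5 should run ahead of C4-C9, while the propyl group on C2 would not help C4 in the same way. The forecaster argued that both bonds must break in the same event and that no intermediate could form, so the path should run in one stage through one transition state. The transition state should be central. The forecaster judged the height of the barrier from the loss of a simple alkyne.

Throughout, energies are given in electronic energy at B3LYP-D3(BJ)/def2-SVP in the gas phase, unless something else is named, and a barrier is counted from the minimum at the reactant end of the path. For the bonds, the bond orders are of Wiberg's kind, in the IAO basis and the charges are IAO charges. In the bridge bonds C8-C5 and C4-C9, at 4% of the stretch of the path in which the bonds change the electronic energy at B3LYP-D3(BJ)/def2-SVP in the gas phase is 6.4 kcal/mol above the minimum at the reactant end of the path, with C8-C5 at 1.62 Å (bond order 0.93), C4-C9 at 1.72 Å (0.88).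

Where does the transition state lie? The transition state lies at 53% of the stretch of the path in which the bonds change. The blind forecast that the transition state would be central does not hold: judged by how far the bond changes have come, the transition state is late.

How high is the climb to it? The calculation gives a barrier of 42.4 kcal/mol in electronic energy above the minimum at the reactant end of the path at ωB97M-V/def2-TZVP//B3LYP-D3(BJ)/def2-SVP in the gas phase. The path's own profile has a barrier of 37.7 kcal/mol in electronic energy above the minimum at the reactant end of the path at B3LYP-D3(BJ)/def2-SVP in the gas phase. The blind forecast of 31.0 kcal/mol for the barrier in electronic energy above the minimum at the reactant end of the path at B3LYP-D3(BJ)/def2-SVP in the gas phase came out 6.7 kcal/mol too low. As for the course of the path, the blind forecast that the path would run in one stage holds: the path runs in one stage.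

C8-C5 reaches half of its change at 49% of the stretch of the path in which the bonds change, and C4-C9 reaches half of its change at 43% of that stretch. Turning to the sequence of the two bonds: the blind forecast that C8-C5 would change before C4-C9 along the path has the numbers leaning against it: they put C4-C9 ahead, though not by enough on every measure for a firm call.

Back at C8-C5 and C4-C9, at 100% of the stretch of the path in which the bonds change the electronic energy at B3LYP-D3(BJ)/def2-SVP in the gas phase is 22.0 kcal/mol above the minimum at the reactant end of the path, with C8-C5 at 2.60 Å (bond order 0.05), C4-C9 at 2.67 Å (0.05). At 100% of that stretch the path is not yet at its end: the energy there lies 10.7 kcal/mol above the minimum at the product end of the path. The step has a reaction energy in electronic energy between the minima at the two ends of the path at B3LYP-D3(BJ)/def2-SVP in the gas phase that comes to 11.3 kcal/mol.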